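`C[C:1]1=[CH:3][S:8][C@H:4]1c1cccnc1`

The bonds to ask about are S8-C4, S8-C3, C1-C4 and C3-C1 in `C[C:1]1=[CH:3][S:8][C@H:4]1c1cccnc1>>C/[C:1]([CH:3]=[S:8])=[CH:4]\c1cccnc1`: which is broken, and which change their order as drawn?

As drawn, from left to right, this step is a four-electron ring opening of a 2H-thiete.

What is the reactant? It is a four-membered ring of C1, C3, S8 and C4, with sulfur as its one heteroatom. C1 and C3 share the ring's double bond, and S8 links C3 to C4. C1 carries a methyl group and C3 one hydrogen. C4 is a stereocentre, with one hydrogen and a pyridine ring joined through the carbon next but one to its nitrogen.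

Which bond breaks? S8-C4 breaks, and the four-membered ring opens.

What happens to the bonds that remain? S8-C3 rises to a double bond, C1-C4 rises to a double bond, and C3-C1 drops to a single bond.

What is new in the product? It is an open chain in which C3 is a thioaldehyde carbon with S8 as terminal atom. Across the new double bond at C1 and C4, the pyridine ring stands cis to the methyl group.

Electronic energies in the gas phase, barriers from the reactant at its lowest located minimum; both levels on geometries from B3LYP-D3(BJ)/def2-SVP. 19.2 kcal/mol at B3LYP-D3(BJ)/def2-SVP, 26.5 kcal/mol at ωB97M-V/def2-TZVP: this step's barrier moves by +7.3 kcal/mol between the two. In its class the 106 steps computed alike have a median move of +6.3 kcal/mol; eight of ten are found in the span from +5.5 kcal/mol to +7.8 kcal/mol: this step lies inside that span. The ωB97M-V/def2-TZVP barrier of a next step computed alike is estimated from its B3LYP-D3(BJ)/def2-SVP barrier by adding the class's median, and 1.5 kcal/mol is the allowance: the sum lay that near in eight of ten or more of the steps counted. Left as it stands, this step's 19.2 kcal/mol at B3LYP-D3(BJ)/def2-SVP lies 7.3 kcal/mol from its barrier at ωB97M-V/def2-TZVP; the sum with the median is 25.5 kcal/mol, 1.0 kcal/mol the distance left: within the allowance. This step is itself among the 106 steps counted.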